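Which bonds change in the step `C[C:5]1=[CH:4][C:2](=O)[C@:6]1(C)Cc1ccccc1>>C/[C:5]([CH:4]=[C:2]=O)=[C:6](/C)Cc1ccccc1`, and what barrier does the calculation give for it? In the reactant, C6 carries a methyl group and a benzyl group, C5 carries a methyl group, C4 carries one hydrogen, and C2 is the carbonyl carbon with its oxygen. As drawn, from left to right, this step is an electrocyclic ring opening of a cyclobutenone to a vinylketene. The reactant `C[C:5]1=[CH:4][C:2](=O)[C@:6]1(C)Cc1ccccc1` is a carbocycle of four atoms with one ketone group and one ring double bond. Going round the ring, C2 is joined to C4, C4 to C5 by the double bond, C5 to C6, and C6 back to C2. C6 is the quaternary stereocentre of the ring, and its benzyl group holds a phenyl ring on a methylene link. The bond that breaks is C2-C6, the single bond between the carbonyl carbon and the quaternary carbon, and the ring opens there. C2-C4 rises to a double bond, and C2 now bears two double bonds, one to oxygen and one to C4. C5-C6 rises to a double bond, and C6, still bearing its methyl and benzyl groups, is now an alkene carbon. C4-C5 drops to a single bond, and it links the ketene end to the new alkene. As drawn in the product `C/[C:5]([CH:4]=[C:2]=O)=[C:6](/C)Cc1ccccc1`, the two methyl groups on C5 and C6 stand trans across C5-C6. Electronic energies in the gas phase, barriers from the reactant at its lowest located minimum; both levels on geometries from B3LYP-D3(BJ)/def2-SVP. 29.0 kcal/mol at B3LYP-D3(BJ)/def2-SVP, 32.4 kcal/mol at ωB97M-V/def2-TZVP: this step's barrier moves by +3.4 kcal/mol between the two. The 578 steps of its class computed alike show +3.4 kcal/mol in the median for that change, eight of ten between +2.4 kcal/mol and +4.4 kcal/mol: this step lies inside that span. Add the class's median to a barrier at B3LYP-D3(BJ)/def2-SVP: in eight of ten or more of these steps the sum lay within 1.0 kcal/mol of the barrier at ωB97M-V/def2-TZVP; on a next step of the class allow for as much. On this step itself 29.0 kcal/mol with the median added gives 32.4 kcal/mol, 0.0 kcal/mol from the 32.4 kcal/mol at ωB97M-V/def2-TZVP: within that allowance.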